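Shown these two ions, a forecaster would look at once at the carbon that carries the positively charged nitrogen. The drawing is `O[O-:3].C[CH:1](C)[N+:5](C)(C)C>>C[CH:1](C)[O:3]O.C[N:5](C)C`. The step drawn here, read from left to right, is a bimolecular nucleophilic substitution at an onium salt by an anion. Partner A is `[O-:3]O`, which bears O3, and partner B is `C[CH:1](C)[N+:5](C)(C)C`, which bears C1 and N5.

What can the drawing settle by itself? In partner B, C1 carries two methyl groups and N5, and N5 carries three further methyl groups and the formal positive charge. In partner A, the negative charge stands on O3, which is joined to the second oxygen. Two changes are demanded: O3-C1 forms and C1-N5 breaks. The drawing says nothing about distances or heights, and those have to come from somewhere else.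

The forecaster reasoned that O3 would approach C1 from the side opposite N5. It thought the full positive charge on N5 should make a good leaving group. It judged that partner A would be a strong and small nucleophile. The forecaster pictured a fairly tight complex of the two ions as the point from which the barrier would be counted. It expected the cost to lie in flattening C1 with its two methyl groups attached. The forecaster reasoned that the departure of N5 should trail slightly because the carbon-nitrogen bond should be strong. It expected the two partial bonds to be of comparable length, with the breaking one a little the shorter. The forecaster concluded that the transition state would be central, with the bond changes near the midpoint.

Three things have to be known to test all that: how long the two bonds are at the saddle point, how far each has come, and how high the saddle point stands above the complex. Here the level is ωB97M-V/def2-TZVP//B3LYP-D3(BJ)/ma-def2-SVP (with p functions on hydrogen) in a conductor-like polarizable continuum model of acetonitrile, energies are told in electronic energy and a barrier is measured from the complex of the two partners, save where something else is named; the geometries were optimised in that medium too.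

Start with the bond that must break, and ask what its length is at each point. The path opens with C1-N5 at 1.55 Å at the reactant end of the path. The optimised saddle point has C1-N5 at 2.08 Å at the transition state. The forecast of 2.05 Å for C1-N5 proved 0.03 Å too short, which counts as a hit.

Now the bond that forms. The same structure holds O3-C1 at 2.22 Å. The forecast of 2.15 Å for O3-C1 proved 0.07 Å too short, which counts as a hit. The path closes with O3-C1 at 1.44 Å at the product end of the path.

Lengths alone cannot tell how far a bond has travelled, so a second measure is needed. For that question, by bond order is meant the Wiberg bond order in the IAO basis, by charge the IAO charge, at B3LYP-D3(BJ)/ma-def2-SVP (with p functions on hydrogen). The saddle point carries O3-C1 with a bond order of 0.27 at the transition state and C1-N5 with a bond order of 0.42. Set against the two ends of the path, O3-C1 stands at 28% of its change in bond order, and C1-N5 stands at 52% of its change in bond order. The forecaster's guess that the departure of N5 would trail slightly does not hold: the breaking bond is ahead. The two forming and breaking bonds have made 40% of their change in bond order on average, and the calculation assigns a synchronicity of 0.69 at the transition state. The blind forecast that the transition state would be central does not hold: the saddle point is early.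

Is there an intermediate on the way, and in what sequence do the bonds move? Along the path the bonds change in one stage. Along the path C1-N5 changes before O3-C1.

Which orbitals face each other across the two ions? The separate partners have the HOMO of partner A at -4.7 eV at B3LYP-D3(BJ)/ma-def2-SVP (with p functions on hydrogen) and the LUMO of partner B at 0.0 eV at B3LYP-D3(BJ)/ma-def2-SVP (with p functions on hydrogen). The gap from the HOMO of partner B to the LUMO of partner A at B3LYP-D3(BJ)/ma-def2-SVP (with p functions on hydrogen), 11.3 eV, is larger than the gap from the HOMO of partner A to the LUMO of partner B at B3LYP-D3(BJ)/ma-def2-SVP (with p functions on hydrogen), 4.7 eV. How much charge has crossed by the saddle point? Partner A has given up 0.25 e of charge at the transition state, and partner B has taken up 0.25 e of charge at the transition state.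

That leaves the energies, and a sceptic asks how much of the climb depends on the medium. Going from the gas phase to a conductor-like polarizable continuum model of acetonitrile at B3LYP-D3(BJ)/ma-def2-SVP (with p functions on hydrogen), both on the geometries optimised in a conductor-like polarizable continuum model of acetonitrile, in electronic energy, raises the barrier, counted from the complex of the two partners, by 13.6 kcal/mol. Two other media give a check on that figure. Going from the gas phase to a conductor-like polarizable continuum model of dichloromethane at B3LYP-D3(BJ)/ma-def2-SVP (with p functions on hydrogen), both on the geometries optimised in a conductor-like polarizable continuum model of acetonitrile, in electronic energy, raises the barrier, counted from the complex of the two partners, by 12.4 kcal/mol. Going from the gas phase to a conductor-like polarizable continuum model of water at B3LYP-D3(BJ)/ma-def2-SVP (with p functions on hydrogen), both on the geometries optimised in a conductor-like polarizable continuum model of acetonitrile, in electronic energy, raises the barrier, counted from the complex of the two partners, by 13.8 kcal/mol.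

What does the whole step give between its two ends? The calculation arrives at a -20.6 kcal/mol reaction energy in electronic energy between the minima at the two ends of the path at ωB97M-V/def2-TZVP//B3LYP-D3(BJ)/ma-def2-SVP (with p functions on hydrogen) in a conductor-like polarizable continuum model of acetonitrile. The last question is the height of the saddle point itself, and how much that height depends on the choice of functional. With the saddle point and the minima on both sides kept as optimised at B3LYP-D3(BJ)/ma-def2-SVP (with p functions on hydrogen), the barrier in electronic energy above the complex of the two partners in a conductor-like polarizable continuum model of acetonitrile comes to 22.1 kcal/mol at B3LYP-D3(BJ)/ma-def2-SVP (with p functions on hydrogen), 20.4 kcal/mol at B3LYP-D3(BJ)/def2-TZVP, 23.2 kcal/mol at PBE0-D3(BJ)/def2-TZVP, 26.2 kcal/mol at ωB97X-D/def2-TZVP and 25.2 kcal/mol at ωB97M-V/def2-TZVP. The blind forecast of 22.0 kcal/mol for the barrier in electronic energy above the complex of the two partners at ωB97M-V/def2-TZVP//B3LYP-D3(BJ)/ma-def2-SVP (with p functions on hydrogen) in a conductor-like polarizable continuum model of acetonitrile proved 3.2 kcal/mol too low.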